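Start with what you can read off the drawing, the groups on and next to the reacting atoms: `C[Si](C)(C)C[C-:3]([CH:5]=[CH2:7])[N+:4]#[C:8]C>>C[Si](C)(C)C[C:3]1=[CH:5][CH2:7][C:8](C)=[N:4]1`. The step drawn here, read from left to right, is a 1,5-electrocyclisation of a C-vinyl nitrile ylide.

What does C3 carry? It has three neighbours: a trimethylsilylmethyl group, the vinyl group built from C5 and C7, and N4. The silicon atom bears three methyl groups and is joined through one methylene carbon to C3. C3 bears the formal negative charge and N4 the formal positive charge. And what lies beyond N4? A triple bond leads to C8, and C8 carries a methyl group. C5 has one hydrogen, and C7 is a methylene end with two.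

Now trace the backbone from one end to the other. You pass through C8, N4, C3, C5 and C7, an open chain of five atoms whose two ends are C8 and C7. Which bonds change? C8-C7 forms, and that new bond joins the two ends of the chain. C5-C7 drops to a single bond, and C3-C5 rises to a double bond. Does any hydrogen move? No: C5 keeps its one hydrogen and C7 keeps its two. The methyl group on C8 and the whole trimethylsilylmethyl group take part in no bond change as drawn.

What do you have at the end? The product is a neutral five-membered ring of C3, C5, C7, C8 and N4, with a carbon-nitrogen double bond where the reactant had its triple bond, and C7 is now a ring methylene bonded to C8.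

Electronic energies in the gas phase, barriers from the reactant at its lowest located minimum; both levels on geometries from B3LYP-D3(BJ)/def2-SVP. At M06-2X/def2-TZVP this step's barrier is 13.1 kcal/mol, at ωB97M-V/def2-TZVP 9.8 kcal/mol: a move by -3.3 kcal/mol. That move has a median of -2.8 kcal/mol in its class (66 steps computed alike) and runs from -3.2 kcal/mol to -2.6 kcal/mol in eight of ten: this step lies under the lower end of that span. In eight of ten or more of these steps the class's median, added to the barrier at M06-2X/def2-TZVP, gave the barrier at ωB97M-V/def2-TZVP to within 0.4 kcal/mol: on a next step of the class computed alike allow for that much. On this step itself 13.1 kcal/mol with the median added gives 10.3 kcal/mol, 0.5 kcal/mol from the 9.8 kcal/mol at ωB97M-V/def2-TZVP: outside that allowance; without the median added the miss is 3.3 kcal/mol; this step is itself among the 66 steps counted.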